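In `C[SiH:8](C)[O:4]/[CH:3]=[CH:7]\[C:5](c1ccccc1)=[O:6]>>C[SiH:8](C)[O:6]/[C:5](c1ccccc1)=[CH:7]\[CH:3]=[O:4]`, a silyl group sits on O4 and a phenyl group on C5. The step drawn here, read from left to right, is a 1,5-shift of a silyl group between the two oxygens of a silyl enol ether of a 1,3-dicarbonyl compound.

What is the reactant? Si8 bears two methyl groups and one hydrogen, and its fourth bond goes to O4. O4 is joined by a single bond to C3. C3 carries one hydrogen and a double bond to C7, and C7 carries one hydrogen as well. A single bond links C7 to C5. C5 is a ketone carbon: it holds O6 by a double bond and carries the phenyl group. The C3-C7 double bond is drawn with O4 and C5 on the same side.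

What sits on the two carbons that hold the oxygens? C3 carries a hydrogen and C5 the phenyl group. The two ends of the chain are therefore different, and the silyl group leaves an oxygen on a hydrogen-bearing carbon for an oxygen on a phenyl-bearing carbon.

Which bonds change? O6-Si8 forms and O4-Si8 breaks. C3-O4 rises to a double bond, and C5-C7 rises to a double bond. O6-C5 drops to a single bond, and C7-C3 drops to a single bond. The methyl groups and the hydrogen stay on Si8, and the phenyl group stays on C5.

What is new in the product? Si8 now stands on O6, and C3 is an aldehyde carbon with O4 as its carbonyl oxygen. The new C5-C7 double bond is drawn with O6 and C3 on the same side.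

Electronic energies in the gas phase, barriers from the reactant at its lowest located minimum; both levels on geometries from B3LYP-D3(BJ)/def2-SVP. This step's barrier reads 8.1 kcal/mol at B3LYP/def2-SVP and 7.7 kcal/mol at B3LYP-D3(BJ)/def2-SVP, a move by -0.4 kcal/mol. Among the 96 steps of its class computed alike the median move is -0.3 kcal/mol; between -0.8 kcal/mol and +0.4 kcal/mol lie eight of ten: this step lies inside that span. The class's median move, -0.3 kcal/mol, is small: what counts on a next step of this class computed alike is the allowance: the barrier at B3LYP/def2-SVP with the median added came within 0.7 kcal/mol of the barrier at B3LYP-D3(BJ)/def2-SVP in eight of ten or more of these steps. For this step the sum is 7.8 kcal/mol and the barrier at B3LYP-D3(BJ)/def2-SVP 7.7 kcal/mol: 0.1 kcal/mol apart, within the allowance; taken as it is, the barrier at B3LYP/def2-SVP misses that at B3LYP-D3(BJ)/def2-SVP by 0.4 kcal/mol; this step is one of the 96 steps counted.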